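Start with the groups, in the reaction as drawn: `CO[C@@H:7]1[CH:2]=[C:1](O[Si](C)(C)C)[C:5]1=O>>CO/[CH:7]=[CH:2]/[C:1](O[Si](C)(C)C)=[C:5]=O`. A methoxy group sits on C7, which also carries one hydrogen. A trimethylsilyloxy group sits on C1. C5 carries the carbonyl oxygen, and C2 carries one hydrogen. C7 is joined to C2 and to C5, while C1 is joined to C2 and to C5, so the atoms close a ring. The molecule on the left holds a ring of four carbons. Its double bond joins C1 and C2, so the trimethylsilyloxy group sits on a doubly bonded carbon right beside the carbonyl carbon. The methoxy group sits on the saturated carbon of the ring, right beside C2.

What changes between the two sides? On the right no ring is left. C7, C2, C1 and C5 form an open chain, and C5 stands between C1 and its oxygen as the central carbon of a ketene. The methoxy group stays on C7 and the trimethylsilyloxy group stays on C1. The C5-C7 bond breaks. C5-C1 rises to a double bond and C2-C7 rises to a double bond, and C1-C2 drops to a single bond. The double bond between C2 and C7 is drawn with the methoxy group and C1 on opposite sides. The step drawn here, read from left to right, is an electrocyclic ring opening of a cyclobutenone to a vinylketene.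

What would one foresee from these structures alone? The forecaster pictured a single transition state on the way to the vinylketene. It reasoned that the methoxy group on C7 should push electron density into the breaking bond and lower the barrier. The forecaster thought that the trimethylsilyloxy group on C1 would add some further relief to the opening. The forecaster concluded that both groups should trim the barrier of an unsubstituted ring. The forecaster reasoned that the open form should gain an extended conjugated system and that the reaction should be exothermic. It expected a central transition state from this. It also expected a smooth descent from the transition state to the vinylketene, with no intermediate and no shoulder.

What are the energies and bond orders counted against? Barriers are counted from the minimum at the reactant end of the path; unless something else is named they are given in electronic energy, in the gas phase, at B3LYP-D3(BJ)/def2-SVP. Bond orders are Wiberg bond orders in the IAO basis.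

How does the ring bond stand at a point on the climb? The bond to look at is C5-C7, which joins the carbonyl carbon to the carbon with the methoxy group. 24% into the stretch of the path in which the bonds change, the electronic energy at B3LYP-D3(BJ)/def2-SVP in the gas phase stands at 14.8 kcal/mol above the minimum at the reactant end of the path; C5-C7 is 1.78 Å long (bond order 0.75).

Where does the top of the path lie, and where does the ring bond stand against it? The transition state comes at 57% of the stretch of the path in which the bonds change. C5-C7 reaches half of its change at 51% of that stretch. As for the position of the saddle point, the blind forecast that the transition state would be central does not hold: judged by how far the bond changes have come, the transition state is late.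

How high is the top? The calculation finds a barrier in electronic energy above the minimum at the reactant end of the path at B3LYP-D3(BJ)/def2-SVP in the gas phase that comes to 26.5 kcal/mol. Beside it stands a barrier in electronic energy above the minimum at the reactant end of the path at ωB97M-V/def2-TZVP//B3LYP-D3(BJ)/def2-SVP in the gas phase that comes to 31.2 kcal/mol. The blind forecast of 25.0 kcal/mol for the barrier in electronic energy above the minimum at the reactant end of the path at B3LYP-D3(BJ)/def2-SVP in the gas phase lies 1.5 kcal/mol under the calculated value and counts as a hit.

And the shape of the path as a whole? The blind forecast that the path would run in one stage holds: the path has a single stage.

What is left of the ring bond past the top? C5-C7 is again the bond to look at. 97% into the stretch of the path in which the bonds change, the electronic energy at B3LYP-D3(BJ)/def2-SVP in the gas phase stands at 19.1 kcal/mol above the minimum at the reactant end of the path; C5-C7 is 2.61 Å long (bond order 0.09). The point at 97% of that stretch is not the path's end: its energy stands 9.0 kcal/mol above the minimum at the product end of the path. The step comes with a 10.1 kcal/mol reaction energy in electronic energy between the minima at the two ends of the path at B3LYP-D3(BJ)/def2-SVP in the gas phase. The blind forecast that the reaction would be exothermic does not hold at this level: between these two minima the step is uphill.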